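I begin with the bonds, and I write the whole step out before anything else. `[CuH:4]<-1<-2(<-[CH:3](=[CH2:2]1)Cc1cc(ccc1OC)/C=C/C(/C=C/c1ccc(cc1)Br)=O)<-[P:1](C)(C)c1ccccc1[P]2(C)C>>[Cu:4]<-1([C@@H:3]([CH3:2])Cc2cc(/C=C/C(=O)/C=C/c3ccc(cc3)Br)ccc2OC)<-[P](c2c([P:1]1(C)C)cccc2)(C)C`. In the drawing C2-H4 forms, and Cu4-H4 and Cu4-C2 break. Now I name what I am looking at. The step is the shift of a hydride from copper to the end carbon of a bound alkene. I turn to the metal and read what it carries. An arrow in the drawing shows a ligand atom that lends electrons to the metal, and neighbouring carbons with arrows are held side-on as one unit. In the starting complex Cu4 holds bis(dimethylphosphino)benzene. Both phosphorus atoms sit on Cu4 and close a chelate ring with the benzene carbons. Besides that ligand, Cu4 carries H4 and the alkene C3-C2. C2 has two hydrogens of its own. C3 carries a methylene that leads to a methoxy-bearing aryl ring, and that ring bears a dienone ending in a bromophenyl group.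

Now my questions. What about the other way round, with H4 going to C3? The direction of addition was set by the drawing and not found by the calculation, and the direction with Cu4 on C2 is not told here. The dienone has alkenes and a carbonyl of its own. Was any of them tested? No other reactive group of the molecule was tried. Which spin state do I work in? All three points were computed with paired spins, as a singlet.

I need numbers now. The origin of both energies and geometries is a neural network potential named OrbMol v2; OrbMol v2 aims to copy ωB97M-V/def2-TZVPD, and a small network trained at this level on similar steps corrected both geometries and energies. I follow H4 first. Cu4-H4 passes from 1.59 Å at the outset to 1.61 Å at the top. C2-H4 is 1.62 Å at the top and 1.09 Å at the finish. Then I watch the end carbon against the metal. Cu4-C2 is 2.15 Å at the outset, 2.08 Å at the top and 2.92 Å at the finish. I look at the alkene itself. C3-C2 moves from 1.36 Å through 1.43 Å at the top to 1.53 Å. I check the other carbon. At the finish Cu4-C3 stands at 1.99 Å. By then C3 holds Cu4 through a single bond, and C2 is a methyl group carrying the former H4. Last comes the phosphorus. At the top Cu4-P1 is 2.23 Å, at the finish 2.33 Å.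

Now the energies. The measure is gas-phase electronic energy, from the first minimum. The hydrogen shift crosses a saddle point 12.5 kcal/mol above the start. The path began from a single initial conformer. The end lies 10.5 kcal/mol below the start. That leaves a return barrier of 23.0 kcal/mol. One last item goes on my page. Electronic energies include no zero-point energy, while a hydrogen moves in this step.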